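The forecaster could see the structures, the bonds that change, the level and the medium, but none of the calculation's numbers. The drawn step is `CC(C)O[C:2](=[O:6])[CH:5]=[C:9]=[O:1].CO[C:8]#[CH:3]>>CO[c:8]1[o:6][c:2](OC(C)C)[cH:5][c:9](=[O:1])[cH:3]1`.

The step drawn here, read from left to right, is a [4+2] cycloaddition of an alpha-oxoketene with an alkyne to a 4H-pyran-4-one.

Partner A is `CC(C)O[C:2](=[O:6])[CH:5]=[C:9]=[O:1]`, which bears O1, C2, C5, O6 and C9, and partner B is `[CH:3]#[C:8]OC`, which bears C3 and C8. Two bonds form, O6-C8 and C9-C3, and they join the two partners. The product carries a six-membered ring.

What should the structures alone suggest about the transition state? The forecaster reasoned that the ketene carbon C9 should be the electrophilic end of partner A. It reasoned that the methoxy group should push electron density onto the remote carbon C3, which would make C3 the nucleophilic end of partner B. C8 was thought to carry positive character that would pair with the lone pair on O6. The forecaster concluded that C9-C3 should be well on its way at the transition state and that O6-C8 should still be a loose contact.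

What should that mean for the height of the step and its place on the path? The forecaster argued that the matched polarities should make the step easy and that the new ring should make it strongly downhill. It concluded that the transition state should be early on the path. The forecaster then guessed a barrier from the complex and a length for each forming bond.

Is there a saddle point between the partners and the ring? The calculation locates a transition state with a single imaginary frequency of 251i cm-1.

How close have O6 and C8 come there? The optimised structure has an O6-C8 distance of 2.69 Å at the transition state, and an O6-C8 distance of 1.36 Å at the product end of the path stands beside it. The blind forecast of 2.75 Å for O6-C8 at the transition state came out 0.06 Å too long, which counts as a hit.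

The other forming bond is next. That contact comes out as a C9-C3 distance of 2.03 Å, beside a C9-C3 distance of 1.47 Å at the product end of the path. The blind forecast of 2.15 Å for C9-C3 at the transition state came out 0.12 Å too long, which counts as a hit.

Now the electrons in the bonds. The charges are IAO charges and the bond orders are of Wiberg's kind, in the IAO basis, at B3LYP-D3(BJ)/def2-SVP. The forming contacts show a bond order of 0.02 for O6-C8 at the transition state and a bond order of 0.35 for C9-C3. O6-C8 stands at 2% of its change in bond order, and C9-C3 stands at 33% of its change in bond order. On average the two forming bonds stand at 17% of their change in bond order. The blind forecast that the transition state would be early holds: the transition state is early.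

What do the old bonds look like at this point? Inside partner A the calculation has a bond order of 1.14 for C2-C5 at the transition state, a bond order of 1.49 for C5-C9 and a bond order of 1.89 for C9-O1. The triple bond of partner B stands at a bond order of 2.36 for C8-C3.

And the course of the path? The path runs in two stages through a single transition state, with no minimum between them, and along the path C9-C3 changes before O6-C8.

Which pair of frontier orbitals faces the smaller gap? The gap from the HOMO of partner A to the LUMO of partner B at B3LYP-D3(BJ)/def2-SVP, 8.5 eV, is larger than the gap from the HOMO of partner B to the LUMO of partner A at B3LYP-D3(BJ)/def2-SVP, 4.9 eV.

What does the climb cost, and what pays for it? Barriers are counted from the complex of the two partners; unless something else is named they are given in electronic energy, in the gas phase, at B3LYP-D3(BJ)/def2-TZVP//B3LYP-D3(BJ)/def2-SVP. Both partners pay for distortion, and the electronic distortion energy of partner B at B3LYP-D3(BJ)/def2-SVP in the gas phase, 6.0 kcal/mol, is smaller than that of partner A, 18.9 kcal/mol. Against that stands an electronic interaction energy of -20.5 kcal/mol between the two distorted partners at the transition state at B3LYP-D3(BJ)/def2-SVP in the gas phase.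

How much does the whole step release? Between its two ends the calculation has a reaction energy of -45.8 kcal/mol in electronic energy between the minima at the two ends of the path at B3LYP-D3(BJ)/def2-TZVP//B3LYP-D3(BJ)/def2-SVP in the gas phase.

How high is the step itself? One figure for the climb is a barrier of 4.3 kcal/mol in electronic energy above the separated molecules at B3LYP-D3(BJ)/def2-SVP in the gas phase. The height that the step has to clear from the complex is a barrier of 12.4 kcal/mol in electronic energy above the complex of the two partners at B3LYP-D3(BJ)/def2-TZVP//B3LYP-D3(BJ)/def2-SVP in the gas phase. The blind forecast of 12.0 kcal/mol for the barrier in electronic energy above the complex of the two partners at B3LYP-D3(BJ)/def2-TZVP//B3LYP-D3(BJ)/def2-SVP in the gas phase came out 0.4 kcal/mol too low, which counts as a hit.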